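Start with what sits on the reacting atoms in `C[C:8](N)=[O:4].O=[C:1](O)[CH3:9]>>C[C:8](N)([O:4][C:1](=O)O)[CH3:9]`. On the left you have acetamide and acetic acid. In acetamide, C8 bears a methyl group and an amino group, and O4 is its carbonyl oxygen. In acetic acid, C1 bears a hydroxyl group and a doubly bonded oxygen, and the methyl carbon on it is C9. In this step a carbon-carbon bond forms, a carbon-oxygen bond forms, a carbon-carbon bond breaks and a carbon-oxygen double bond becomes a single bond; the steps of its class, steps that start from two molecules, taken from a public data set and computed anew, all share this pattern of bonds between the same elements. In the steps of one class the same bonds change and the same ones share an atom; the members have at most 10 non-hydrogen atoms.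

Which atoms does the step touch? Four of them: C8 and O4 of the amide, C1 and C9 of the acid. Where does the methyl group of the acid end up? On the amide carbon: C9-C1 breaks and C8-C9 forms. And what becomes of the carbonyl oxygen of the amide? It takes up a bond to the acid carbon: C1-O4 forms, and C8-O4 drops to a single bond. At the saddle point these atoms form a ring of four atoms. What is new in the product? C8 now bears two methyl groups, the amino group and O4, and O4 bridges C8 and C1. C1 now bears O4, the doubly bonded oxygen and the hydroxyl group, and no carbon at all.

Barriers from the separated molecules, in electronic energy, in the gas phase, on geometries optimised at B3LYP-D3(BJ)/def2-SVP. This step's barrier is 83.6 kcal/mol at B3LYP/def2-SVP and 77.6 kcal/mol at B3LYP-D3(BJ)/def2-SVP: it moves by -6.0 kcal/mol. Over 73 steps of the class, computed alike, that change has a median of -5.4 kcal/mol; its middle eight tenths run from -7.3 kcal/mol to -4.3 kcal/mol: this step lies inside that span. For a next step of this class computed alike, add the class's median to its barrier at B3LYP/def2-SVP and allow 1.9 kcal/mol either way for the barrier at B3LYP-D3(BJ)/def2-SVP: of the steps counted, eight of ten or more bear that out. If nothing is added, this step's barrier at B3LYP/def2-SVP is 6.0 kcal/mol off the one at B3LYP-D3(BJ)/def2-SVP; with the median added the sum reads 78.2 kcal/mol and misses by 0.6 kcal/mol: within the allowance. This step is itself among the 73 steps counted.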